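Start at the reactant end of the path, where every bond still stands as drawn in `C[C:5]1=[C:1](c2ccccn2)[CH2:3]O[CH2:8]1>>C[c:5]1[c:1](-c2ccccn2)[cH:3]o[cH:8]1.[H][H]`. The step drawn here, read from left to right, is a loss of dihydrogen from a five-membered ring (a 1,4-elimination across the ring).

The reactant is a dihydrofuran: a five-membered ring of four carbons and one oxygen, with one carbon-carbon double bond in the ring, C1-C5. Going round the ring from C1, the atoms run C3, the ring oxygen, C8, C5, and back to C1. C3 and C8 are the two saturated ring carbons. Each is bonded to the ring oxygen and each carries two hydrogens, of which one takes part in the step: H3 on C3 and H8 on C8.

The two ends of the double bond both carry a group. C1 bears a pyridine ring, attached through the pyridine carbon next to its nitrogen. C5 bears a methyl group. C3 is therefore the neighbour of the carbon with the pyridine ring, and C8 the neighbour of the carbon with the methyl group. The ring oxygen stands between C3 and C8.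

The right-hand side holds two molecules. One is a furan that has kept the methyl group on C5 and the pyridine ring on C1. The other is dihydrogen, made from the two named hydrogens.

To get from one side to the other, H3-C3 breaks and C8-H8 breaks, while H3-H8 forms between the two hydrogens that have left the carbons on either side of the ring oxygen. That accounts for the two bonds lost and the one new bond. The ring carbons then rearrange their double bonds: C3-C1 rises to a double bond, C5-C8 rises to a double bond, and C1-C5 drops to a single bond. All of this belongs to the same step. The ring stays five-membered, and the ring oxygen keeps both of its bonds to carbon. C3 and C8 each end up with one hydrogen, and the methyl group and the pyridine ring stay where they were.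

Energies are electronic, at B3LYP-D3(BJ)/def2-SVP in the gas phase, counted from the minimum at the reactant end of the path; how far a bond has come means the share made of its change in Wiberg bond order between the path's two ends. This step's barrier is 51.4 kcal/mol and its reaction energy +13.3 kcal/mol. At the saddle point H3-H8 measures 1.06 Å (bond order 0.42), H3-C3 measures 1.50 Å (bond order 0.47) and C8-H8 measures 1.52 Å (bond order 0.45). On the mean the three forming and breaking bonds have come 48% of their way at the saddle point; the 163 steps of its class computed alike show a median of 47%, eight of ten between 45% and 55%: this step lies inside that span. Up to a reaction energy of +9.1 kcal/mol, their median, these steps make up the less uphill half, with saddle points at a median of 45%; the other half at 48%: in this class the bonds have come less far at the saddle points of the less uphill steps; this step is of the more uphill half. Its class beside two others computed alike, in the order of their median reaction energies; each gives that median and the median of how far the bonds have come at the saddle points: 62 steps of the kind a 1,3-dipolar cycloaddition of a nitrile imine to a carbonyl group: -43.1 kcal/mol, 26%; 251 steps of the kind a [2+2] cycloaddition of two ketenes to a 4-alkylidene beta-lactone (the diketene type): -30.7 kcal/mol, 33%; this step's own class, 163 steps: +9.1 kcal/mol, 47%. In this step's class the bonds have come within 8 points of the class's median in eight of ten or more of the steps: so much to allow for on a next step of the class; less far the less uphill that next step is.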